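The question is how high the barrier of the step `Cl[C:4](=[CH2:8])[CH:2]=[O:9].C[C:7](c1ccccc1)=[CH2:6]>>C[C@@:7]1(c2ccccc2)[O:9][CH:2]=[C:4](Cl)[CH2:8][CH2:6]1` stands and what its transition state looks like. The forecaster could see the structures and the bonds that change, and it could see no number of the calculation. As drawn, from left to right, this step is a hetero-Diels-Alder reaction of a heterodiene with an alkene. Partner A is `[CH2:8]=[C:4](Cl)[CH:2]=[O:9]`, which bears C2, C4, C8 and O9, and partner B is `[CH2:6]=[C:7](C)c1ccccc1`, which bears C6 and C7.

Partner A carries chlorine on C4, with C8 as its methylene end and C2 as its aldehyde carbon. Partner B carries the methyl group and the phenyl ring on C7, with C6 as its methylene end. The drawing asks for two new bonds: C8-C6 forms and O9-C7 forms. C4-C2 rises to a double bond. C8-C4 drops to a single bond, C2-O9 drops to a single bond and C6-C7 drops to a single bond. The product is a six-membered ring of O9, C2, C4, C8, C6 and C7, with chlorine on C4.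

The forecaster reasoned that the chlorine and the carbonyl group would make partner A an electron acceptor for the donor alkene, partner B. It reasoned that C6 should act as the nucleophilic carbon and that C8 should act as the electrophilic end. The forecaster expected the phenyl and methyl groups to stabilise positive character on C7. It pictured C8-C6 as the bond that would form most completely at the transition state. The forecaster thought that O9-C7 would lag and stay stretched because C7 would be a fully substituted carbon carrying positive character. The forecaster thought that starting from the complex would cost little entropy and that the distortion of both partners would still be real. From these arguments the forecaster inferred a figure for the barrier and a length for each forming bond. The forecaster concluded that the transition state should be early since the forming bonds would stay long and the reaction should be fairly exothermic.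

The geometry comes up for answer now. The reacting atoms form a ring of six atoms at the transition state, in the exo arrangement with methyl as the reference group. The optimised transition state has C8-C6 measuring 1.92 Å at the transition state, and the forecast of 2.05 Å for C8-C6 proved 0.13 Å too long, which counts as a hit. The path then runs on to C8-C6 measuring 1.53 Å at the product end of the path. On the carbon-oxygen side, the same structure shows O9-C7 measuring 2.74 Å at the transition state: the forecast of 2.75 Å for O9-C7 proved 0.01 Å too long, which counts as a hit. Beyond the saddle comes O9-C7 measuring 1.44 Å at the product end of the path.

Next is the height of the step. Among the frontier orbitals of the two partners, the gap from the HOMO of partner B to the LUMO of partner A at B3LYP-D3(BJ)/def2-SVP, 3.9 eV, is smaller than the gap from the HOMO of partner A to the LUMO of partner B at B3LYP-D3(BJ)/def2-SVP, 6.7 eV. Unless something else is named, an energy here is a free energy (low modes after Grimme, 1 atm) at ωB97M-V/def2-TZVP on geometries from B3LYP-D3(BJ)/def2-SVP in the gas phase and a barrier is counted from the complex of the two partners. What does it cost to bring each partner into its shape at the saddle point? The electronic distortion energy of partner A at B3LYP-D3(BJ)/def2-SVP in the gas phase, 14.1 kcal/mol, is larger than that of partner B, 9.7 kcal/mol. The 14.1 kcal/mol of electronic energy to distort partner A, the 9.7 kcal/mol of electronic energy to distort partner B and the electronic interaction energy of -17.4 kcal/mol between them add up to the barrier of 6.4 kcal/mol in electronic energy above the separated molecules at B3LYP-D3(BJ)/def2-SVP in the gas phase. The calculation then arrives at a 25.0 kcal/mol barrier above the complex of the two partners, in free energy (low modes after Grimme, 1 atm) at ωB97M-V/def2-TZVP//B3LYP-D3(BJ)/def2-SVP in the gas phase. The blind forecast of 27.0 kcal/mol for the barrier in free energy (low modes after Grimme, 1 atm) above the complex of the two partners at ωB97M-V/def2-TZVP//B3LYP-D3(BJ)/def2-SVP in the gas phase proved 2.0 kcal/mol too high, which counts as a hit. Past the saddle, the path ends with a reaction energy that comes to -19.9 kcal/mol between the minima at the two ends of the path, in free energy (low modes after Grimme, 1 atm) at ωB97M-V/def2-TZVP//B3LYP-D3(BJ)/def2-SVP in the gas phase.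

The remaining question is the look of the transition state. By bond order is meant the Wiberg bond order in the IAO basis, by charge the IAO charge, at B3LYP-D3(BJ)/def2-SVP. The bond order of C8-C6 at the transition state, 0.54, is larger than that of O9-C7, 0.10. Inside partner A the structure shows C4-C2 with a bond order of 1.22 at the transition state, C8-C4 with a bond order of 1.36 and C2-O9 with a bond order of 1.66. Inside partner B stands C6-C7 with a bond order of 1.38. C8-C6 has covered 54% of the way to its product bond order, and O9-C7 has covered 11% of the way to its product bond order. The two forming bonds have made 32% of their change in bond order on average. The blind forecast that the transition state would be early holds: the transition state is early.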